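Reading this as a synthetic chemist, I start with the groups on and next to the reacting atoms in `C1COC([C:1]([CH:6]=[CH2:2])=[N+:4]=[N-:7])O1>>C1COC([C:1]2=[CH:6][CH2:2][N:7]=[N:4]2)O1`: C1 carries the diazo unit, the vinyl group and a cyclic acetal carbon. The step drawn here, read from left to right, is a 1,5-electrocyclisation of a vinyldiazo compound to a 3H-pyrazole. On the left, N4 is bonded to C1 and N7 stands at the end of the chain; N4 bears the formal plus charge and N7 the formal minus charge. The vinyl group is C6, a carbon with one hydrogen, doubly bonded to C2, a methylene end. The acetal carbon holds one hydrogen and two oxygens, and a two-carbon bridge links those oxygens in a five-membered ring. On the right stands a neutral five-membered ring of C1, C6, C2, N7 and N4, with the acetal ring attached at C1. The new bond is C2-N7, and it closes that ring. No bond is lost outright. C2-C6 drops to a single bond, and C6-C1 rises to a double bond. N4 is single-bonded to C1 and doubly bonded to N7 in the product, and C2 is a ring methylene between C6 and N7. The energies are electronic, in the gas phase; both levels are run on one set of geometries, from B3LYP-D3(BJ)/def2-SVP; reaction energies are differences between the reactant and the product, each at its lowest located minimum. The reaction energy of this step is -5.9 kcal/mol at B3LYP-D3(BJ)/def2-SVP, -13.7 kcal/mol at ωB97M-V/def2-TZVP; that is a shift of -7.8 kcal/mol. Among the 97 steps counted for this class, the shift has its median at -6.7 kcal/mol; -7.8 kcal/mol to -5.7 kcal/mol holds eight of ten; this step, one of those counted, lies at the lower end of that span. On a further step of the class, the estimate of the reaction energy at ωB97M-V/def2-TZVP is the value at B3LYP-D3(BJ)/def2-SVP less 6.7 kcal/mol, give or take 1.1 kcal/mol (how far the span above reaches from its median); that margin is on the change of level alone. On this step: -5.9 kcal/mol less 6.7 kcal/mol gives -12.6 kcal/mol; the value computed at ωB97M-V/def2-TZVP is -13.7 kcal/mol; the difference, 1.1 kcal/mol, is inside the margin.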